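Here is what the forecaster looked at: `CCOC(=O)[N-:3]/[N+:9](C)=[N:8]/C.C[CH:5]=[CH2:1]>>CCOC(=O)[N:3]1[N:9](C)[N:8](C)[C@@H:5](C)[CH2:1]1`. The forecaster thought of a three-nitrogen dipole adding across the double bond of the alkene. The step drawn here, read from left to right, is a 1,3-dipolar cycloaddition of an azimine to an alkene. On the board we mark the atoms: partner A is `CCOC(=O)[N-:3]/[N+:9](C)=[N:8]/C`, which bears N3, N8 and N9, and partner B is `[CH2:1]=[CH:5]C`, which bears C1 and C5. N3 carries the ester group and the formal negative charge. N9 carries a methyl group and the formal positive charge, and N8 carries the second methyl group. In the alkene, C5 bears the methyl group and C1 is the terminal methylene. Two new bonds form, N8-C5 and N3-C1, while N8-N9 and C5-C1 each drop to a single bond. The product is a five-membered ring with three nitrogens in a row and two carbons.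

Now we follow the forecaster's reasoning. The forecaster reasoned that the ester group should spread the negative charge on N3 and make that end less nucleophilic. It reasoned that partner B should donate into the empty orbital of partner A. The forecaster expected that orbital to have its largest coefficient on N3, which is probably a mistake, as N8 should be the end with the larger coefficient. It expected the terminal carbon C1 to have the larger coefficient of the alkene, and N3-C1 should then be the shorter forming bond at the transition state. The forecaster expected N8-C5 to be the longer one, because it forms at the carbon that bears the methyl group. The forecaster reasoned that neither partner would bring strong electronic activation, and that the lost translational and rotational entropy of a bimolecular step should add to the free energy barrier. The forecaster judged that both forming bonds should be long and the ring only partly closed. The forecaster concluded that the transition state should be central.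

We go to the endo saddle point, which has a single imaginary frequency of 353i cm-1. The path runs in one stage. The optimised structure has N3-C1 at 2.06 Å at the transition state, and the forecast of 2.20 Å for N3-C1 was 0.14 Å too long, which counts as a hit. For the second forming bond we read N8-C5 at 2.20 Å; the forecast of 2.38 Å for N8-C5 was 0.18 Å too long. For scale, the closed ring has N8-C5 at 1.47 Å at the product end of the path and N3-C1 at 1.47 Å.

How far have the bonds come? Charges are IAO charges and bond orders are Wiberg bond orders in the IAO basis, at B3LYP-D3(BJ)/def2-SVP. The saddle point carries N8-C5 with a bond order of 0.36 at the transition state and N3-C1 with a bond order of 0.39. In the old framework we find N8-N9 with a bond order of 1.33 and C5-C1 with a bond order of 1.48. The two forming bonds have made 39% of their change in bond order on average. At the transition state, N3-C1 and N8-C5 are about equally far along. The blind forecast that the transition state would be central does not hold: the saddle point is early.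

Now the energetics. Unless something else is named, an energy here is a free energy (harmonic, 1 atm) at ωB97M-V/def2-TZVP on geometries from B3LYP-D3(BJ)/def2-SVP in the gas phase, and a barrier is counted from the separated molecules. On the orbitals of the two partners, the gap from the HOMO of partner A to the LUMO of partner B at B3LYP-D3(BJ)/def2-SVP, 6.9 eV, is larger than the gap from the HOMO of partner B to the LUMO of partner A at B3LYP-D3(BJ)/def2-SVP, 5.0 eV. In the calculation, partner B has given up 0.07 e of charge at the transition state. For the price of reshaping the partners, the electronic distortion energy of partner A at B3LYP-D3(BJ)/def2-SVP in the gas phase, 9.7 kcal/mol, and that of partner B, 8.7 kcal/mol, are about the same. Against that stands an electronic interaction energy of -11.9 kcal/mol between the two distorted partners at the transition state at B3LYP-D3(BJ)/def2-SVP in the gas phase. The full step carries a reaction energy of -31.3 kcal/mol in free energy (harmonic, 1 atm) between the separate, relaxed molecules of the two sides at ωB97M-V/def2-TZVP//B3LYP-D3(BJ)/def2-SVP in the gas phase. For the height of the saddle point we start from a 6.6 kcal/mol barrier in electronic energy above the separated molecules at B3LYP-D3(BJ)/def2-SVP in the gas phase. Last on the board comes a 28.7 kcal/mol barrier in free energy (harmonic, 1 atm) above the separated molecules at ωB97M-V/def2-TZVP//B3LYP-D3(BJ)/def2-SVP in the gas phase. The blind forecast of 28.0 kcal/mol for the barrier in free energy (harmonic, 1 atm) above the separated molecules at ωB97M-V/def2-TZVP//B3LYP-D3(BJ)/def2-SVP in the gas phase was 0.7 kcal/mol too low, which counts as a hit.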